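Look first at what sits on the reacting atoms. In `C/[N+:8]([O-:7])=[CH:9]/c1cccc(C#N)c1`, C9 carries one hydrogen and a benzene ring with a cyano group on it, and it is double-bonded to N8; N8 also carries a methyl group and O7. In `C[C:2]#[CH:4]`, the triple bond joins C2, which carries a methyl group, to C4, which carries one hydrogen.

C9 and O7 are the ends that take new bonds on the one molecule, C2 and C4 on the alkyne. Each end of one must meet an end of the other, so a ring of five atoms closes, holding C9, N8, O7 and both alkyne carbons. The two alkyne carbons carry different groups, and that gives a fork: the alkyne can go on two ways round.

One way is the substituted carbon at carbon path, `C/[N+:8]([O-:7])=[CH:9]/c1cccc(C#N)c1.C[C:2]#[CH:4]>>C[N:8]1[O:7][CH:4]=[C:2](C)[C@@H:9]1c1cccc(C#N)c1`: C9-C2 forms and O7-C4 forms, leaving the methyl-bearing carbon attached to C9 and the hydrogen-bearing carbon attached to oxygen. The other way is the substituted carbon at oxygen path, `C/[N+:8]([O-:7])=[CH:9]/c1cccc(C#N)c1.C[C:2]#[CH:4]>>C[N:8]1[O:7][C:2](C)=[CH:4][C@H:9]1c1cccc(C#N)c1`: C9-C4 forms and O7-C2 forms, and the methyl-bearing carbon now sits on oxygen. On both paths C9-N8 drops to a single bond and C2-C4 drops from a triple to a double bond.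

That leaves some plain questions. How long are the forming bonds at each transition state, and how far have they come? Do the two new bonds of a path come on evenly? How high is each barrier? Which of the two paths comes out ahead, and by how much?

Take the substituted carbon at carbon path. The saddle point shows 2.23 Å for C9-C2 and 2.03 Å for O7-C4 at the transition state of the substituted carbon at carbon path. To say how far a bond has got, a measure is needed: bond orders are Wiberg bond orders in the IAO basis, at B3LYP-D3(BJ)/def2-SVP. On average the two forming bonds stand at 33% of their change in bond order at the transition state of the substituted carbon at carbon path.

Now the other way round. The optimised structure here has 2.17 Å for C9-C4 and 2.12 Å for O7-C2 at the transition state of the substituted carbon at oxygen path. On average the two forming bonds stand at 32% of their change in bond order.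

Those are the geometries; now for the heights. For the energies that come next, unless something else is named, an energy here is an electronic energy at ωB97M-V/def2-TZVP on geometries from B3LYP-D3(BJ)/def2-SVP in the gas phase and a barrier is counted from the separated molecules. Side by side, from the substituted carbon at oxygen path to the substituted carbon at carbon path the barrier in electronic energy above the separated molecules at ωB97M-V/def2-TZVP//B3LYP-D3(BJ)/def2-SVP in the gas phase goes up by 1.9 kcal/mol, from 15.5 kcal/mol to 17.4 kcal/mol. As for the choice between the two, the substituted carbon at oxygen path is favoured over the substituted carbon at carbon path, of the paths computed. The two ring products can be compared as well: the reaction energy in electronic energy between the separate, relaxed molecules of the two sides at ωB97M-V/def2-TZVP//B3LYP-D3(BJ)/def2-SVP in the gas phase on the substituted carbon at oxygen path, -47.8 kcal/mol, is lower than that on the substituted carbon at carbon path, -45.1 kcal/mol.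

Then to the transition states themselves. Where does each one stand on its path? The transition state is early in both paths. How evenly do the two new bonds come on? The synchronicity at the transition state of the substituted carbon at oxygen path, 0.91, is smaller than that at the transition state of the substituted carbon at carbon path, 0.99. Bond by bond, at the transition state of the substituted carbon at carbon path, O7-C4 and C9-C2 are about equally far along.

A second pair of barriers stands beside these: the barrier in electronic energy above the separated molecules at B3LYP-D3(BJ)/def2-SVP in the gas phase on the substituted carbon at oxygen path, 11.6 kcal/mol, is lower than that on the substituted carbon at carbon path, 13.0 kcal/mol.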